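Start with the groups on the reacting atoms, as you can read them in the reactant `CC(=O)OC[C:5](=[CH2:3])[CH-:1][N+:8]#[C:9]C` and the product `CC(=O)OC[C:5]1=[CH:1][N:8]=[C:9](C)[CH2:3]1`. What does C5 carry? An acetoxymethyl group: a methylene joined through oxygen to an acetyl group, and this ester side chain appears unchanged on both sides of the arrow. What does C9 carry? A methyl group. C3 is a methylene end with two hydrogens, doubly bonded to C5. C1 carries one hydrogen and the formal negative charge. N8 carries the formal positive charge and no hydrogen; it stands between C1 and C9 and is triply bonded to C9. And the product? It is a neutral molecule with a five-membered ring that holds one nitrogen.

As drawn, from left to right, this step is a 1,5-electrocyclisation of a C-vinyl nitrile ylide.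

Now walk along the chain of the reactant from one end to the other: C3, C5, C1, N8, C9. Its two ends, C3 and C9, are the atoms that meet. C9-C3 forms; it is the one new bond of the step, and it closes the ring. Does any bond break? None does. What happens to the others as drawn? C5-C3 drops to a single bond. C1-C5 rises to a double bond. C9-N8 goes from a triple bond to a double bond.

Where do the groups end up? The methyl group stays on C9, which is now bonded to N8 and to C3 as well. The acetoxymethyl group stays on C5, now a ring carbon with its double bond to C1. C3 keeps its two hydrogens and is the methylene of the ring, between C5 and C9. C1 keeps its hydrogen and stands between C5 and N8. You can now follow every reacting atom from one side of the arrow to the other. How far along the path from reactant to product does the saddle point of this step lie?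

How far a bond has come means the share that it has made of its change in Wiberg bond order between the path's two ends; energies are electronic, at B3LYP-D3(BJ)/def2-SVP, in the gas phase, counted from the minimum at the reactant end of the path. 12.2 kcal/mol up to the saddle point, -43.3 kcal/mol from end to end of the path. The saddle point in numbers: C9-C3 2.46 Å (bond order 0.32). The 66 steps of its class, computed alike, have a median of 25% for how far the forming bond has come at the saddle point, and eight of ten lie between 24% and 25%; here it is 25%: this step lies at the upper edge of that span, within a point of its end. Cut in two at their median reaction energy, -42.9 kcal/mol, these steps stand so: the more downhill half has its saddle points at a median of 24%, the other half at 25%: within a point of each other: in this class the two halves do not part; this step is of the more downhill half. Three classes, computed alike and ordered by their median reaction energies, each with that median and, behind it, the median of how far the bonds have come at its saddle points: this step's class, 66 steps: -42.9 kcal/mol, 25%; a 1,3-dipolar cycloaddition of a nitrile oxide to a carbonyl group, 50 steps: -28.4 kcal/mol, 30%; an electrocyclic ring opening of a cyclobutenone to a vinylketene, 701 steps: -1.1 kcal/mol, 59%. Within one point of the median of this step's class: there lie eight of ten or more of its steps, and so much a next step of the class has to allow for. With the geometries unchanged, a better level, ωB97M-V/def2-TZVP, gives this step a reaction energy of -52.0 kcal/mol. At ωB97M-V/def2-TZVP the median reaction energy for this step's class would be about -51 kcal/mol in place of -42.9 kcal/mol. At ωB97M-V/def2-TZVP the median reaction energy for the 1,3-dipolar cycloaddition of a nitrile oxide to a carbonyl group would be about -38 kcal/mol in place of -28.4 kcal/mol.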